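`N#Cc1cccc(-[n:9]2[n:7][n:1][c:5](C(F)(F)F)[n:8]2)c1`

Notes to self on this tetrazole. Start with what sits where. N9 carries a phenyl ring, and that phenyl ring has a cyano group meta to N9. C5 carries the trifluoromethyl group. N7, N1 and N8 carry no substituent. The reactant holds a five-membered ring of four nitrogens and one carbon, and nothing in it carries a formal charge. Going round the ring, N9 is bonded to N7, N7 to N1, N1 to C5, C5 to N8, and N8 back to N9. The phenyl ring is joined to the tetrazole through N9 alone.

The step as drawn: `N#Cc1cccc(-[n:9]2[n:7][n:1][c:5](C(F)(F)F)[n:8]2)c1>>N#Cc1cccc([N-:9][N+:8]#[C:5]C(F)(F)F)c1.[N:7]#[N:1]`.

As drawn, from left to right, this step is a loss of dinitrogen from a 2,5-disubstituted tetrazole to a nitrile imine.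

Reading the two sides against each other, two bonds break, C5-N1 and N9-N7. C5-N8 rises to a triple bond, and N7-N1 rises to the triple bond of the dinitrogen that leaves. On the right N9 carries a formal negative charge and N8 a formal positive charge. The phenyl ring stays on N9, the trifluoromethyl group stays on C5, and the cyano group is untouched on both sides.

Here is what a blind forecaster expected from these structures. The forecaster reasoned that the dipole left behind would be a high-energy species, so the electronic energy should climb on the way there. It thought the trifluoromethyl group would slightly weaken the carbon-nitrogen ring bond. That group was also expected, mistakenly, to stabilise the nitrilium character developing at C5; as an electron acceptor it destabilises such cationic character. The cyano-substituted phenyl ring should help by spreading the negative charge that would gather on N9. The forecaster inferred a figure for the barrier from these points.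

On the sequence, the forecaster mistook C5-N1 for the weaker ring bond, which in such a tetrazole is the nitrogen-nitrogen bond N9-N7. On that premise it expected C5-N1 to lengthen first as C5 gained triple-bond character toward N8. N9-N7 should follow once the dinitrogen unit had begun to form. On the position of the transition state, it judged that the product would be uphill and the ring distortion modest, so the transition state should be central. It pictured a single transition state with no intermediate, so the path should run in one stage.

Now for the path itself, going from the reactant end toward the product end. Barriers are counted from the minimum at the reactant end of the path; unless something else is named they are given in electronic energy, in the gas phase, at B3LYP-D3(BJ)/def2-SVP. Bond orders are Wiberg bond orders in the IAO basis.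

The two ring bonds that must break are what to watch along the climb, so at each stop I look at their lengths and bond orders, with the energy alongside.

26% into the stretch of the path in which the bonds change, the electronic energy at B3LYP-D3(BJ)/def2-SVP in the gas phase stands at 26.0 kcal/mol above the minimum at the reactant end of the path; C5-N1 is 1.38 Å long (bond order 1.16), N9-N7 is 1.90 Å long (0.64).

Next question: where along that stretch is the top of the climb?

The transition state lies at 68% of the stretch of the path in which the bonds change. As for its position, the blind forecast that the transition state would be central does not hold: judged by how far the bond changes have come, the transition state is late.

How high is that top? The calculation gives a 38.8 kcal/mol barrier in electronic energy above the minimum at the reactant end of the path at B3LYP-D3(BJ)/def2-SVP in the gas phase. Beside it stands a 47.0 kcal/mol barrier in electronic energy above the minimum at the reactant end of the path at ωB97M-V/def2-TZVP//B3LYP-D3(BJ)/def2-SVP in the gas phase. For the height, the blind forecast of 37.0 kcal/mol for the barrier in electronic energy above the minimum at the reactant end of the path at B3LYP-D3(BJ)/def2-SVP in the gas phase was 1.8 kcal/mol too low, which counts as a hit.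

Do the two ring bonds change together or one after the other?

The blind forecast that C5-N1 would change before N9-N7 along the path does not hold: along the path C5-N1 lags behind N9-N7. N9-N7 is half changed at 26% of the stretch of the path in which the bonds change, and C5-N1 is half changed at 64% of that stretch.

And the shape of the whole path?

The blind forecast that the path would run in one stage does not hold: the path runs in two stages through a single transition state, with no minimum between them.

One more stop, past the top of the climb, with the same two ring bonds in view.

75% into the stretch of the path in which the bonds change, the electronic energy at B3LYP-D3(BJ)/def2-SVP in the gas phase stands at 37.7 kcal/mol above the minimum at the reactant end of the path; C5-N1 is 1.91 Å long (bond order 0.36), N9-N7 is 2.38 Å long (0.17). At 75% of that stretch the path is not yet at its end: the energy there lies 19.6 kcal/mol above the minimum at the product end of the path. The calculation finds an 18.1 kcal/mol reaction energy in electronic energy between the minima at the two ends of the path at B3LYP-D3(BJ)/def2-SVP in the gas phase.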